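`O=c1o[cH:8][cH:5][cH:3][c:6]1Cl.c1ccc([C:7]#[CH:4])nc1>>O=C1O[C@H:8]2[CH:5]=[CH:3][C@:6]1(Cl)[CH:4]=[C:7]2c1ccccn1`

`O=c1o[cH:8][cH:5][cH:3][c:6]1F.c1ccc([C:7]#[CH:4])nc1>>O=C1O[C@H:8]2[CH:5]=[CH:3][C@:6]1(F)[CH:4]=[C:7]2c1ccccn1`

The two reactions shown share their class: either one, taken from left to right as drawn, is a Diels-Alder reaction of a 2-pyrone with an alkyne.

Same in both: a pyrone ring meets an alkyne whose C7 carries a pyridine ring and whose C4 carries a hydrogen, and the bond changes are identical. On the left-hand side of the chloro member and of the fluoro member stand two separate molecules, the halogen-bearing pyrone and that alkyne. Going round the pyrone ring: the carbonyl carbon, the ring oxygen, C8, C5, C3, C6, and back to the carbonyl carbon. On the right-hand side of each stands one molecule, a bridged bicycle.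

Two bonds form: C6-C4 and C8-C7. No bond breaks outright. C3-C5 rises to a double bond. C6-C3 drops to a single bond, and so does C5-C8. C4-C7, a triple bond on the left, is a double bond on the right. C6 and C8 are the two bridgeheads of the product, joined by three bridges: C3 and C5, C4 and C7, and the carbonyl carbon with the ring oxygen.

The one group that changes is the halogen: chlorine in the chloro member, fluorine in the fluoro member. On the left-hand side it sits on C6, a ring carbon next to the carbonyl carbon and itself an atom whose bonds change. On the right-hand side it sits on that same atom, the bridgehead that carries the new bond C6-C4.

Both reaction energies are defined alike: the difference between the separate, relaxed molecules of the two sides, with the left-hand side subtracted; reaction energies are ranked with their signs, the more negative being the lower, and not ranked at 1.0 kcal/mol or less apart; in the solvent model no structure is relaxed again: reactants and products stand as optimised in the gas phase; only the medium changes; the reaction energies stay electronic and at B3LYP-D3(BJ)/def2-SVP.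

In the gas phase, -40.7 kcal/mol is computed as the reaction energy of the chloro member, -42.6 kcal/mol as that of the fluoro member: a difference of 1.9 kcal/mol, and the fluoro member lies lower.

The chloro member has a reaction energy of -39.0 kcal/mol in a conductor-like polarizable continuum model of toluene, the fluoro member one of -41.0 kcal/mol; the two differ by 2.0 kcal/mol, with the fluoro member the lower.

Subtracting the chloro member's reaction energy from the fluoro member's gives the energy of a formal exchange: the fluoro member's reaction forwards, the chloro member's backwards.

On going from the gas phase to the conductor-like model of toluene the reaction energy of the chloro member shifts by +1.7 kcal/mol, the one of the fluoro member by +1.6 kcal/mol; that takes the difference from -1.9 kcal/mol to -2.0 kcal/mol: a change of 0.1 kcal/mol.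

For 533 pairs from 315 reactions of the class, a pair's difference changes by a median of 0.3 kcal/mol, against 1.1 kcal/mol for a reaction energy alone, both as sizes; in eight pairs out of ten the change is 0.5 kcal/mol or less; a lower member can be named in the gas phase in 414 pairs: in the conductor-like model of toluene the same member is lower in 395, the other in none, and the call is too close in 19; this pair is part of that count.

Looking ahead to the next pair of this class, the difference in the gas phase is kept as the estimate in the conductor-like model of toluene, with 0.5 kcal/mol either way covering eight cases out of ten; of the 414 ranked pairs the ranking survives in 395; single reaction energies are shifted at least twice as much, 1.1 kcal/mol against 0.3 kcal/mol in the median; the 0.5 kcal/mol reflects how the differences scatter, not how accurate the continuum model is.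

Held against that rule, this pair's difference changes by 0.1 kcal/mol, within the rule's 0.5 kcal/mol; the ranking is the same both times: the fluoro member lies lower in the gas phase and in the conductor-like model of toluene.

How often such an estimate holds was counted on some computed cases of the class; for further cases it may hold less often.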